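The forecaster looked at `O=c1o[cH:1][cH:5][cH:6][cH:8]1.COB(OC)[CH:3]=[CH2:7]>>COB(OC)[C@H:3]1[C@@H:8]2C(=O)O[C@@H:1]([CH:5]=[CH:6]2)[CH2:7]1` and reasoned that the pyrone ring would act as a four-carbon unit with C1 and C8 as its ends, and that the vinyl group would join it through C3 and C7. The step drawn here, read from left to right, is a Diels-Alder reaction of a 2-pyrone with an alkene. Partner A is `O=c1[cH:8][cH:6][cH:5][cH:1]o1`, which bears C1, C5, C6 and C8, and partner B is `[CH2:7]=[CH:3]B(OC)OC`, which bears C3 and C7. The drawn structures fix the atoms that matter. C1 stands next to the ring oxygen, C8 stands next to the carbonyl carbon, C3 bears the boron, and C7 is the methylene end of the vinyl group. Two bonds form, C8-C3 and C1-C7, and in the product the ring oxygen and the carbonyl carbon form a bridge between C1 and C8.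

The forecaster mistakenly reasoned that C1 would carry the largest share of the donor character of partner A, whose more nucleophilic end is in fact C8. It reasoned that C7 would be the most electrophilic end of partner B and the easiest to approach. C3 would have to approach C8, and the forecaster, by the same mistake about partner A, thought C8 less nucleophilic for lying next to the carbonyl group. The forecaster concluded that C1-C7 should be noticeably shorter than C8-C3 at the transition state, and that both should stay long beside a full single bond. The forecaster pictured a ring only partly puckered, so the transition state should sit near the middle of the path, neither clearly early nor clearly late.

On the energy, the forecaster judged partner A a reluctant diene that would have to give up delocalization through the ring oxygen and the carbonyl group as the ring puckered. It reasoned that partner B would be only mildly activated, since the empty orbital on boron could accept some electron density from the double bond while the two methoxy groups would blunt that pull. The forecaster expected the cost of bringing two molecules together to come on top of the electronic barrier. From these considerations the forecaster inferred one figure for the free-energy barrier.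

The optimised structure has a single imaginary frequency of 518i cm-1, and the path runs in one stage. The saddle-point geometry has C8-C3 at 2.40 Å at the transition state. The forecast of 2.40 Å for C8-C3 came out exactly right, which counts as a hit. The new bond at C7 appears with C1-C7 at 2.03 Å. The forecast of 2.15 Å for C1-C7 came out 0.12 Å too long, which counts as a hit. For comparison, the finished bonds reach C8-C3 at 1.59 Å at the product end of the path and C1-C7 at 1.54 Å.

Lengths alone leave open how far each bond has come, and bond orders address that question. By bond order is meant the Wiberg bond order in the IAO basis, by charge the IAO charge, at B3LYP-D3(BJ)/def2-SVP. The saddle point carries a C8-C3 bond order of 0.29 at the transition state and a C1-C7 bond order of 0.48. On the scale from one end of the path to the other, C8-C3 has made 31% of its change in bond order, and C1-C7 has made 49% of its change in bond order. The two forming bonds have made 40% of their change in bond order on average. The blind forecast that the transition state would be central holds: this is a central transition state. Between the two forming bonds, at the transition state, C1-C7 is further along than C8-C3. The motion across the saddle point divides as follows: C8-C3 makes up 24% of the stretching of the two forming bonds in the imaginary mode, and C1-C7 makes up 76% of the stretching of the two forming bonds in the imaginary mode. Within partner A the structure shows a C6-C5 bond order of 1.50 at the transition state, a C8-C6 bond order of 1.37 and a C5-C1 bond order of 1.29. The vinyl group of partner B has a C3-C7 bond order of 1.43.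

Energies come next. Unless something else is named, an energy here is a free energy (harmonic, 1 atm) at B3LYP-D3(BJ)/def2-TZVP on geometries from B3LYP-D3(BJ)/def2-SVP in the gas phase, and a barrier is counted from the separated molecules. Across the whole step the calculation gives a reaction energy in free energy (harmonic, 1 atm) between the separate, relaxed molecules of the two sides at B3LYP-D3(BJ)/def2-TZVP//B3LYP-D3(BJ)/def2-SVP in the gas phase that comes to 0.3 kcal/mol. Reaching the saddle-point geometry asks something of each partner. The electronic distortion energy of partner B at B3LYP-D3(BJ)/def2-SVP in the gas phase, 9.2 kcal/mol, is smaller than that of partner A, 22.9 kcal/mol. The 22.9 kcal/mol of electronic energy to distort partner A, the 9.2 kcal/mol of electronic energy to distort partner B and the electronic interaction energy of -22.1 kcal/mol between them add up to the barrier of 10.0 kcal/mol in electronic energy above the separated molecules at B3LYP-D3(BJ)/def2-SVP in the gas phase. The final energy to place is a barrier in free energy (harmonic, 1 atm) above the separated molecules at B3LYP-D3(BJ)/def2-TZVP//B3LYP-D3(BJ)/def2-SVP in the gas phase that comes to 30.0 kcal/mol. The blind forecast of 30.0 kcal/mol for the barrier in free energy (harmonic, 1 atm) above the separated molecules at B3LYP-D3(BJ)/def2-TZVP//B3LYP-D3(BJ)/def2-SVP in the gas phase came out exactly right, which counts as a hit. For steps of this kind the more reliable ωB97M-V/def2-TZVP puts the reaction energy about 12 kcal/mol lower than B3LYP-D3(BJ)/def2-TZVP does, which would make it about -12 kcal/mol in free energy for this step. In free energy the step is therefore downhill, not uphill.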